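Notes to self on the shift in `[H]/N=[CH:6]\[CH2:2][C:3](=[O:9])C(N)=O`. Start with the ring: at the saddle point the reacting atoms C6, C2, C3 and O9 form a ring of four atoms, and every bond that changes lies in it.

Read it off the labelled reaction, `[H]/N=[CH:6]\[CH2:2][C:3](C(N)=O)=[O:9]>>[H]/N=[CH:6]\[O:9][C:3](C(N)=O)=[CH2:2]`. In the reactant `[H]/N=[CH:6]\[CH2:2][C:3](C(N)=O)=[O:9]` the imine carbon C6 hangs on the methylene carbon C2, and C2 sits next to the ketone carbon C3, which carries O9 and the amide group. In the product `[H]/N=[CH:6]\[O:9][C:3](C(N)=O)=[CH2:2]` the imine carbon is bonded to O9, and C2 has become a terminal methylene end. So the bookkeeping goes like this. C6-O9 forms. C6-C2 breaks. C3-C2 rises to a double bond. C3-O9 drops to a single bond. The imine carbon wanders from carbon to oxygen across the ketone unit; the amide group and the imine nitrogen with its hydrogen are bystanders as drawn.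

What is open: how high is the barrier for such a migration through four atoms? Where does the product lie in energy against the reactant? And how does the number differ when other levels are put on the same set of optimised structures?

Convention for these notes: what follows is electronic energy at B3LYP-D3(BJ)/def2-SVP in the gas phase wherever nothing else is named, with each barrier counted from the minimum at the reactant end of the path.

The geometry's own level comes to a barrier of 69.0 kcal/mol in electronic energy above the minimum at the reactant end of the path at B3LYP-D3(BJ)/def2-SVP in the gas phase. For the two ends of the path the same calculation has an 11.3 kcal/mol reaction energy in electronic energy between the minima at the two ends of the path at B3LYP-D3(BJ)/def2-SVP in the gas phase.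

Next the level that carries the same name minus the dispersion term, as a single point on the saddle point and on both minima. Here I note a barrier of 69.9 kcal/mol in electronic energy above the minimum at the reactant end of the path at B3LYP/def2-SVP//B3LYP-D3(BJ)/def2-SVP in the gas phase. Against the starting level, going from B3LYP-D3(BJ)/def2-SVP to B3LYP/def2-SVP//B3LYP-D3(BJ)/def2-SVP, in electronic energy in the gas phase, moves the barrier, counted from the minimum at the reactant end of the path, by 0.9 kcal/mol, which counts as about the same. The product end comes out with an 11.0 kcal/mol reaction energy in electronic energy between the minima at the two ends of the path at B3LYP/def2-SVP//B3LYP-D3(BJ)/def2-SVP in the gas phase.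

Then the third level, again as single points on the same three structures. The computed value is a barrier of 70.4 kcal/mol in electronic energy above the minimum at the reactant end of the path at ωB97M-V/def2-TZVP//B3LYP-D3(BJ)/def2-SVP in the gas phase. The two minima are separated by an 11.1 kcal/mol reaction energy in electronic energy between the minima at the two ends of the path at ωB97M-V/def2-TZVP//B3LYP-D3(BJ)/def2-SVP in the gas phase. As for the shift, going from B3LYP-D3(BJ)/def2-SVP to ωB97M-V/def2-TZVP//B3LYP-D3(BJ)/def2-SVP, in electronic energy in the gas phase, raises the barrier, counted from the minimum at the reactant end of the path, by 1.4 kcal/mol.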